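A: Take the step as drawn, `C[C@@]12C[C@@]3(C(=O)N2[C@H](CN(C)C)Cc2c1cccc2)c1ccc([c:8]c1N(C3=O)C[CH:5]=[CH2:1])N>>c1cccc2[C@@]3(N(C([C@]4(C(=O)N5C[CH:5][CH2:1][c:8]6c5c4ccc6N)C3)=O)[C@H](CN(C)C)Cc12)C`. In the reactant, C8 carries the radical on the arene and stands between the carbon bearing the amino group and the carbon bearing the lactam nitrogen. That nitrogen carries the allyl group, with C5 as its inner alkene carbon and C1 as its terminal one.

B: Which bonds have to change?

A: C1-C8 forms, and C1-C5 turns into a single bond. In the product as drawn, C5 carries the radical. As drawn, the step is a six-membered ring closure by an aryl radical on an allyl group.

B: What would one expect from the structures alone?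

A: The forecaster reasoned that aryl radicals add readily to terminal alkenes. It expected the main cost to be geometric: the allyl group would have to twist out of the amide plane for the alkene to meet the radical orbital. The barrier should then exceed that of an intermolecular addition. The forecaster expected an early transition state with a long forming bond, and it thought the tether would pull that bond slightly shorter than in an open addition.

B: What does the transition state look like?

A: The saddle point shows C1-C8 of length 2.36 Å in the transition state, beside C1-C5 at 1.35 Å at the transition state. On the forming bond: the guess of 2.30 Å for C1-C8 turned out 0.06 Å too short. For the alkene carbons, the reactant shows C1-C5 measuring 1.32 Å at the reactant end. The product shows C1-C5 of length 1.49 Å at the path's end, beside a C1-C8 distance of 1.51 Å at the product end of the path.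

B: How high is the barrier?

A: Gas-phase electronic energy is meant, counted from the starting minimum. The origin of both energies and geometries is a neural network potential named OrbMol v2. The computation returns a 4.5 kcal/mol barrier. The blind forecast of 7.0 kcal/mol for the barrier lay 2.5 kcal/mol too high. The barrier is that of one starting conformer.

B: And where does the step finish?

A: The computed step has a reaction energy that comes to -39.3 kcal/mol between the minima at either end. The potential was fitted to ωB97M-V with def2-TZVPD.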